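Take the groups first, as you see them in `CS[C:3](=[S:9])[O:4][C@H:7](C#N)[CH2:5]C(F)(F)F>>CS[C:3]([SH:9])=[O:4].N#C/[CH:7]=[CH:5]\C(F)(F)F`: C7 carries a cyano group and one hydrogen, its neighbour C5 carries a trifluoromethyl group and two hydrogens, H5 among them, and C3 carries a methylthio group. The step drawn here, read from left to right, is a Chugaev elimination.

What do you have on the left? One molecule, `CS[C:3](=[S:9])[O:4][C@H:7](C#N)[CH2:5]C(F)(F)F`, in which O4 links C7 to C3, and S9 stands on C3 as a double-bonded sulfur. C7 is a stereocentre as drawn.

And on the right? Two molecules. In `CS[C:3](=[O:4])[SH:9]`, O4 is a double-bonded oxygen on C3, and S9 is a sulfur carrying the former H5. `N#C/[CH:7]=[CH:5]\C(F)(F)F` is an alkene with the cyano group on C7 and the trifluoromethyl group on C5, drawn cis.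

Which bond is new? H5-S9 forms, as H5 passes from C5 to S9. Which are gone? H5-C5 breaks, and C7-O4 breaks. C5-C7 rises to a double bond, O4-C3 rises to a double bond, and C3-S9 drops to a single bond. At the transition state, H5, S9, C3, O4, C7 and C5 make up a ring of six atoms.

By reaction energy is meant the difference between the separate, relaxed molecules of the two sides; all energies are electronic energies in the gas phase; the geometries come from B3LYP-D3(BJ)/def2-SVP and stay the same at both levels. At B3LYP/def2-SVP this step's reaction energy is 7.0 kcal/mol; at B3LYP-D3(BJ)/def2-SVP it is 13.7 kcal/mol; the shift is +6.7 kcal/mol. Within the class, over 224 counted steps, the shift has a median of +7.8 kcal/mol, eight of ten from +5.5 kcal/mol to +10.0 kcal/mol; among those counted, this step lies inside that span. For a further step of this class, add 7.8 kcal/mol to its reaction energy at B3LYP/def2-SVP to estimate the one at B3LYP-D3(BJ)/def2-SVP; 2.3 kcal/mol is the margin, that span's farthest reach from its median; that margin is on the change of level alone. Applied to this step, the rule turns 7.0 kcal/mol into 14.8 kcal/mol (plus 7.8 kcal/mol); the value computed at B3LYP-D3(BJ)/def2-SVP is 13.7 kcal/mol, a gap of 1.1 kcal/mol, inside the margin; taken over unchanged, the value at B3LYP/def2-SVP would lie 6.7 kcal/mol from the one at B3LYP-D3(BJ)/def2-SVP.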